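Consider `C=C[N:8]=[N+:1]=[N-:2].FC(F)(F)C[C:3]#[CH:9]>>C=C[n:8]1[n:1][n:2][cH:9][c:3]1CC(F)(F)F`. A vinyl group sits on N8, at one end of the azide chain, while the other end, N2, bears no substituent. In the alkyne, C9 carries a hydrogen and C3 carries a methylene group that leads on to a trifluoromethyl group. The new bonds are N8-C3 and N2-C9. The ring of the product has five members, three nitrogens and two carbons. The step drawn here, read from left to right, is a 1,3-dipolar cycloaddition of an azide to an alkyne.

The forecaster judged that neither partner was strongly activated. It reasoned that the vinyl group would conjugate with the nitrogen lone pair and stabilise the azide, which would raise the barrier. The forecaster also reasoned that this orientation would cost the transition state something, with the vinyl group on N8 beside the trifluoroethyl chain on C3. For the overall step, the forecaster expected a large release of energy, since two new bonds between nitrogen and carbon and the new ring should outweigh the pi bonding lost. The forecaster expected the same pairing of vinyl and trifluoroethyl groups to trim that release in the product.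

To put numbers on the step, what follows is electronic energy at ωB97M-V/def2-TZVP on geometries from B3LYP-D3(BJ)/def2-SVP in the gas phase, with each barrier counted from the separated molecules, wherever nothing else is named. The calculation gives a 20.2 kcal/mol barrier above the separated molecules, in electronic energy at ωB97M-V/def2-TZVP//B3LYP-D3(BJ)/def2-SVP in the gas phase. The blind forecast of 24.0 kcal/mol for the barrier in electronic energy above the separated molecules at ωB97M-V/def2-TZVP//B3LYP-D3(BJ)/def2-SVP in the gas phase proved 3.8 kcal/mol too high.

The two partners also form a complex at the reactant end of the path, and that minimum offers a second zero. Counting from it, the climb comes out as a 23.9 kcal/mol barrier above the complex of the two partners, in electronic energy at ωB97M-V/def2-TZVP//B3LYP-D3(BJ)/def2-SVP in the gas phase. The gap between the two zeros can also be read on the geometries' own level. There, counted from the complex of the two partners the barrier in electronic energy at B3LYP-D3(BJ)/def2-SVP in the gas phase is 4.8 kcal/mol higher than counted from the separated molecules. The depth of the complex is no sharp number here: in a double-zeta basis close partners borrow each other's basis functions, and that lowers both the complex and the transition state by a few kcal/mol against the separated molecules.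

The same structures can then be taken through other levels. Side by side, level after level on the same structures (the saddle point and the minima on both sides, from B3LYP-D3(BJ)/def2-SVP), the barrier in electronic energy above the separated molecules in the gas phase reads 13.9 kcal/mol at B3LYP-D3(BJ)/def2-SVP, 18.2 kcal/mol at M06-2X/6-31G(d), 16.9 kcal/mol at PBE0-D3(BJ)/def2-TZVP, 18.1 kcal/mol at ωB97X-D/def2-SVP and 20.2 kcal/mol at ωB97M-V/def2-TZVP. Taking the shifts one at a time, from B3LYP-D3(BJ)/def2-SVP to M06-2X/6-31G(d)//B3LYP-D3(BJ)/def2-SVP the barrier, counted from the separated molecules, rises by 4.3 kcal/mol; both barriers are in electronic energy in the gas phase. Next, from B3LYP-D3(BJ)/def2-SVP to PBE0-D3(BJ)/def2-TZVP//B3LYP-D3(BJ)/def2-SVP the barrier, counted from the separated molecules, rises by 3.0 kcal/mol; both barriers are in electronic energy in the gas phase. Finally, from B3LYP-D3(BJ)/def2-SVP to ωB97X-D/def2-SVP//B3LYP-D3(BJ)/def2-SVP the barrier, counted from the separated molecules, rises by 4.2 kcal/mol; both barriers are in electronic energy in the gas phase.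

The step ends with a reaction energy that comes to -66.8 kcal/mol between the minima at the two ends of the path, in electronic energy at ωB97M-V/def2-TZVP//B3LYP-D3(BJ)/def2-SVP in the gas phase. The same path also carries a reaction energy that comes to -66.0 kcal/mol between the minima at the two ends of the path, in electronic energy at B3LYP-D3(BJ)/def2-SVP in the gas phase. The two sides show a reaction energy that comes to -71.7 kcal/mol between the separate, relaxed molecules of the two sides, in electronic energy at ωB97M-V/def2-TZVP//B3LYP-D3(BJ)/def2-SVP in the gas phase. The blind forecast of -60.0 kcal/mol for the reaction energy in electronic energy between the separate, relaxed molecules of the two sides at ωB97M-V/def2-TZVP//B3LYP-D3(BJ)/def2-SVP in the gas phase proved 11.7 kcal/mol too high.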